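Four bonds have to be made or broken in `[BH3-:4][NH3+:9].C[C:3](C(F)(F)F)=[O:2]>>[BH2:4][NH2:9].C[C@@H:3](C(F)(F)F)[OH:2]`: H9-O2 and H4-C3 form, H9-N9 and B4-H4 break. As drawn, from left to right, this step is a transfer of two hydrogens from an amine borane to a carbonyl group.

The source of both hydrogens is ammonia borane, `[BH3-:4][NH3+:9]`, a boron-nitrogen pair in which N9 carries three hydrogens and a formal positive charge, and B4 carries three hydrogens and a formal negative charge. Of these six hydrogens, two take part in the step: H9 on N9 and H4 on B4. The other four stay where they are, two on each atom. The second molecule, `C[C:3](=[O:2])C(F)(F)F`, is trifluoroacetone, a ketone. Its carbonyl carbon C3 bears a methyl group and a trifluoromethyl group and is doubly bonded to O2. Neither group has a bond that changes in the reaction as drawn.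

At the carbonyl group, C3-O2 drops to a single bond. The ketone becomes a secondary alcohol, `C[C@H:3]([OH:2])C(F)(F)F`: O2 now bears the former H9 as a hydroxyl group, and C3 now bears the former H4, with its configuration defined in the drawing. The other product is aminoborane, `[BH2:4][NH2:9]`, in which B4 and N9 each bear two hydrogens and neither atom has a formal charge. B4-N9 is drawn as a single line on both sides of the reaction.

Both barriers are electronic energies in the gas phase, counted from the complex of the two partners, on geometries from B3LYP-D3(BJ)/def2-SVP. A complex of the two molecules lies 8.0 kcal/mol below them at B3LYP/def2-SVP, and the saddle point 0.4 kcal/mol below them: counted from the separated molecules the barrier would be negative, so the barriers here count from the complex. Keep basis-set superposition in mind: with a double-zeta basis, partners that sit close use each other's basis functions, so the complex and the saddle point both come out a few kcal/mol too low relative to the separated molecules. 7.6 kcal/mol at B3LYP/def2-SVP, 6.5 kcal/mol at B3LYP-D3(BJ)/def2-SVP: this step's barrier moves by -1.1 kcal/mol between the two. In its class, 155 steps computed alike, the same change comes to -1.3 kcal/mol in the median and to between -2.3 kcal/mol and -0.7 kcal/mol in eight of ten: this step lies inside that span. For a next step of this class computed alike: add the class's median to the barrier at B3LYP/def2-SVP and allow for 1.0 kcal/mol: in eight of ten or more of these steps the sum lay that near the barrier at B3LYP-D3(BJ)/def2-SVP. For this step too the sum came within the allowance: 6.3 kcal/mol, 0.2 kcal/mol from its barrier at B3LYP-D3(BJ)/def2-SVP; taken as it is, the barrier at B3LYP/def2-SVP misses that at B3LYP-D3(BJ)/def2-SVP by 1.1 kcal/mol; this step is one of the 155 steps counted.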